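What happens at the reacting atoms of `[H]/[N:2]=[C:5](\N)ON.C[CH2:9][OH:1]>>C[CH:9]=[O:1].NO[CH:5](N)[NH2:2]`, and what does the barrier of this step come to?

The bonds H9-C5 and H1-N2 have to be made, and C9-H9 and O1-H1 have to be broken. A carbon-hydrogen bond forms, a hydrogen-nitrogen bond forms, a carbon-hydrogen bond breaks, a hydrogen-oxygen bond breaks, a carbon-oxygen single bond becomes a double bond and a carbon-nitrogen double bond becomes a single bond: this pattern the step shares with the other members of its class, steps that start from two molecules, all from a public data set, all recomputed alike. The sorting looks at the changing bonds and at which of them share an atom, at nothing beyond in the molecules; the members hold up to 8 non-hydrogen atoms.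

One molecule is ethanol, `C[CH2:9][OH:1]`. Its C9 is the methylene carbon: it bears the methyl group, H9, a second hydrogen and O1, and O1 bears H1. The other molecule, `[H]/[N:2]=[C:5](\N)ON`, is built around C5, which carries N2 by a double bond, an amino group, and an aminooxy group joined through its oxygen. N2 bears one hydrogen. H9 passes from C9 to C5, and H1 passes from O1 to N2. The two hydrogens leave neighbouring atoms of ethanol and arrive on neighbouring atoms of the other molecule. At the saddle point the reacting atoms C9, H9, C5, N2, H1 and O1 form a ring of six atoms. C9-O1 rises to a double bond and C5-N2 drops to a single bond. In the products, acetaldehyde, `C[CH:9]=[O:1]`, has its carbonyl group at C9, which now bears one hydrogen; `NO[CH:5](N)[NH2:2]` has the former H9 on C5, now a carbon with four single bonds, and the former H1 on N2, which now bears two hydrogens.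

Both barriers are electronic energies in the gas phase, counted from the separated molecules, on geometries from B3LYP-D3(BJ)/def2-SVP. Between B3LYP-D3(BJ)/def2-SVP and ωB97M-V/def2-TZVP this step's barrier moves by +9.9 kcal/mol: from 29.9 kcal/mol to 39.8 kcal/mol. Among the 31 steps of its class computed alike the median move is +10.7 kcal/mol; between +9.0 kcal/mol and +11.2 kcal/mol lie eight of ten: this step lies inside that span. For a next step computed alike expect the barrier at ωB97M-V/def2-TZVP within 1.7 kcal/mol of its barrier at B3LYP-D3(BJ)/def2-SVP plus the class's median: the sum lay that near in eight of ten or more of the steps counted. With nothing added this step's barrier at B3LYP-D3(BJ)/def2-SVP lies 9.9 kcal/mol from the one at ωB97M-V/def2-TZVP; the class's median brings it to 40.6 kcal/mol, which is 0.8 kcal/mol off: within the allowance. The 31 steps counted include this step.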